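`O=[C:3]1[O:8][C@@H:11]2[CH:4]=[CH:9][C@@:2]1(F)[CH:5]=[CH:1]2>>O=[C:3]=[O:8].F[c:2]1[cH:9][cH:4][cH:11][cH:1][cH:5]1`

`O=[C:3]1[O:8][C@@H:11]2[CH:4]=[CH:9][C@@:2]1(F)[CH:5]=[C:1]2c1ncco1>>O=[C:3]=[O:8].F[c:2]1[cH:9][cH:4][cH:11][c:1](-c2ncco2)[cH:5]1`

One class holds both reactions shown: taken from left to right as drawn, either one is a retro-Diels-Alder loss of carbon dioxide from the bicyclic adduct of a 2-pyrone and an alkyne.

In the hydrogen member and the oxazol-2-yl member alike, the left-hand side is one bicyclic molecule with bridgeheads C2 and C11, and fluorine is bound to C2. Three bridges of two atoms link the bridgeheads: C3 and O8, with C3 the carbonyl carbon; C9 and C4; C5 and C1. The right-hand side of each reaction holds two molecules: carbon dioxide, built from C3, O8 and the carbonyl oxygen, and a fluorinated benzene ring built from C2, C9, C4, C11, C1 and C5. Two bonds break, C2-C3 and C11-O8, and these are the links between the two molecules of the right-hand side. O8-C3 rises to a double bond. C2-C9, C2-C5, C4-C11 and C11-C1, single on the left, gain double-bond character in the benzene ring, and C9-C4 and C5-C1, double on the left, are ring bonds of it on the right. The one group that is changed stands on C1: a hydrogen atom in the hydrogen member, an oxazol-2-yl ring in the oxazol-2-yl member. C1 is an end of C11-C1 and C5-C1 and is bonded to C11, which loses O8; it lies two bonds from C2, which loses C3. On the right-hand side the group stands on C1 of the benzene ring, with C5 between C1 and the fluorine-bearing C2.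

Both reaction energies are defined alike: the difference between the separate, relaxed molecules of the two sides, with the left-hand side subtracted; two reaction energies within 1.0 kcal/mol of each other are too close to call; otherwise the more negative one is named as the lower; the four reaction energies are electronic energies, computed for the gas phase; structures are not part of the comparison: reactants and products are those optimised at B3LYP-D3(BJ)/def2-SVP for both levels.

The hydrogen member has a reaction energy of -51.2 kcal/mol at M06-2X/def2-TZVP, the oxazol-2-yl member one of -49.9 kcal/mol, so that the hydrogen member lies 1.3 kcal/mol lower.

The hydrogen member's reaction energy at ωB97M-V/def2-TZVP amounts to -48.9 kcal/mol, the oxazol-2-yl member's to -47.3 kcal/mol; the hydrogen member's reaction energy is the lower of the two, by 1.6 kcal/mol.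

The difference, the oxazol-2-yl member's reaction energy less the hydrogen member's, is what a formal exchange would cost or give: the oxazol-2-yl member's reaction forwards together with the hydrogen member's backwards.

Putting ωB97M-V/def2-TZVP in place of M06-2X/def2-TZVP shifts the hydrogen member's reaction energy by +2.3 kcal/mol and the oxazol-2-yl member's by +2.6 kcal/mol; with its sign, the difference is +1.3 kcal/mol before and +1.6 kcal/mol after the change, 0.3 kcal/mol apart.

For 326 pairs from 245 reactions of the class, one reaction energy shifts by 2.7 kcal/mol and a pair's difference by 0.2 kcal/mol (median sizes); in eight pairs out of ten the difference changes by 0.3 kcal/mol at most; of 242 pairs with a lower member at M06-2X/def2-TZVP, that member is still the lower at ωB97M-V/def2-TZVP in 228, the other one in none, and the call is too close in 14; this pair was itself counted.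

Given a further pair from this class, take the difference as it stands at M06-2X/def2-TZVP and use that value at ωB97M-V/def2-TZVP: eight pairs out of ten stay within 0.3 kcal/mol; in 228 of the 242 ranked pairs the lower member stays the same; single reaction energies are shifted at least twice as much, 2.7 kcal/mol against 0.2 kcal/mol in the median; what is measured is the change of level, not the error of either level.

For this pair the rule is off by 0.3 kcal/mol, a miss within the 0.3 kcal/mol that covers eight pairs in ten; at M06-2X/def2-TZVP as at ωB97M-V/def2-TZVP, the lower reaction energy belongs to the hydrogen member.

How often such an estimate holds was counted on some computed cases of the class; for further cases it may hold less often.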